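`COC[C@@H:2]1[CH2:9][C:3](=O)[CH2:5]1`

Look at the bonds C9-C2 and C5-C3 in `COC[C@@H:2]1[CH2:9][C:3](=O)[CH2:5]1>>COC[CH:2]=[CH2:5].O=[C:3]=[CH2:9]`. As drawn, from left to right, this step is a [2+2] cycloreversion of a cyclobutanone to a ketene and an alkene. What has to happen to those two bonds? Both break, and the ring is gone. What do you start from? The reactant `COC[CH:2]1[CH2:9][C:3](=O)[CH2:5]1` is one molecule, a four-membered carbon ring with a ketone carbonyl in the ring and a methoxymethyl group on it. Where do the labels fall? C3 is the carbonyl carbon, C2 bears the methoxymethyl group, and C9 and C5 are the methylene carbons on either side of C3. And on the right? You have two molecules. In the alkene `[CH2:5]=[CH:2]COC`, C2-C5 rises to a double bond, and C5 is the methylene end. In the ketene `[CH2:9]=[C:3]=O`, C9-C3 rises to a double bond, and C9 is the methylene end. C3 now carries two double bonds, one to C9 and one to oxygen. Both reaction energies are differences between the separate, relaxed molecules of the two sides, product side less reactant side; in this class one molecule becomes two; a single level serves throughout, B3LYP-D3(BJ)/def2-SVP in the gas phase, for geometries and harmonic frequencies too. This step's reaction energy: 28.1 kcal/mol in electronic energy, 23.3 kcal/mol with zero-point energy; the correction is -4.8 kcal/mol. The correction is a change in zero-point energy, the energy that every vibration keeps even at absolute zero: one molecule ends as two, so some vibrations have turned into free motion, and the product side holds less zero-point energy. Leaving the class aside and counting all 8,144 computed steps in which one molecule becomes two, none larger than 24 non-hydrogen atoms, the correction has a median of -3.8 kcal/mol, and four in five lie between -5.0 kcal/mol and -2.4 kcal/mol; for any such step of a class not counted here: take 3.8 kcal/mol off its electronic reaction energy; margin 1.4 kcal/mol. Set apart as this class, 53 counted steps show a median correction of -4.6 kcal/mol, with -5.0 kcal/mol to -4.4 kcal/mol for four in five; this step's own correction lies inside that range. The finer rule puts the reaction energy with zero-point energy of a further step of the class at its electronic reaction energy less 4.6 kcal/mol, margin 0.4 kcal/mol, as far as that range reaches from the median; the margins told here describe the correction's spread, not the reaction energy's accuracy. On this step the coarser rule gives 24.3 kcal/mol against 23.3 kcal/mol computed: 1.0 kcal/mol apart, inside the coarser rule's margin of 1.4 kcal/mol. With the class known, 28.1 kcal/mol less 4.6 kcal/mol comes to 23.5 kcal/mol, which leaves 0.2 kcal/mol to the computed 23.3 kcal/mol, inside the class's margin of 0.4 kcal/mol; the nearer estimate is the class's.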